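The reacting atoms and their neighbours can be read from `C/[N:2]=[C:5](\C)[O:8][c:9]1cccc(-c2ccco2)c1>>C[N:2]([C:5](C)=[O:8])[c:9]1cccc(-c2ccco2)c1`. On the left, N2 carries a methyl group and is double-bonded to C5. C5 carries a second methyl group and a single bond to O8, and O8 is bonded to C9 of a benzene ring. That ring bears a furyl group meta to C9. On the right, C9 stands on N2, which keeps its methyl group, and O8 is bonded to C5 alone. C9-N2 forms and C9-O8 breaks. O8-C5 rises to a double bond and C5-N2 drops to a single bond. The step drawn here, read from left to right, is a Chapman rearrangement.

The forecaster pictured N2 attacking C9 as the C9-O8 bond would break. It reasoned that C9 would carry partial negative charge in the manner of a nucleophilic aromatic substitution, a mistaken premise, since such a substitution puts that charge ortho and para to the attacked carbon. It thought that the nucleophile and the leaving group would have to meet at a very acute angle, and mistakenly placed them on one face of the ring, though in such a substitution they lie on opposite faces. It concluded that the step would be intrinsically slow for an unactivated aryl group. The forecaster judged that the furyl group could act only as a weak inductive perturbation from its meta position. The methyl groups were thought to raise the nucleophilicity of N2 slightly. For the energy of the whole step, the forecaster expected a clear release. It reasoned that the product would gain full carbonyl-nitrogen conjugation. It argued that the new carbon-oxygen double bond would be stronger than the carbon-nitrogen double bond it would replace. It judged that exchanging an aryl-oxygen bond for an aryl-nitrogen bond would cost little.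

How high is the climb? The level is ωB97M-V/def2-TZVP//B3LYP-D3(BJ)/def2-SVP in the gas phase and the energies are given in electronic energy, unless something else is named; a barrier is counted from the reactant at its lowest located minimum. The calculation gives a 39.6 kcal/mol barrier in electronic energy above the reactant at its lowest located minimum at ωB97M-V/def2-TZVP//B3LYP-D3(BJ)/def2-SVP in the gas phase. The blind forecast of 40.0 kcal/mol for the barrier in electronic energy above the reactant at its lowest located minimum at ωB97M-V/def2-TZVP//B3LYP-D3(BJ)/def2-SVP in the gas phase came out 0.4 kcal/mol too high, which counts as a hit.

The same saddle point can be quoted at other levels: with the saddle point and the minima on both sides kept as optimised at B3LYP-D3(BJ)/def2-SVP, the barrier in electronic energy above the reactant at its lowest located minimum in the gas phase comes to 40.5 kcal/mol at B3LYP-D3(BJ)/def2-SVP, 37.7 kcal/mol at PBE0-D3(BJ)/def2-TZVP, 40.9 kcal/mol at ωB97X-D/def2-SVP, 40.0 kcal/mol at ωB97X-D/def2-TZVP and 39.6 kcal/mol at ωB97M-V/def2-TZVP. Set against the level of the geometry itself, going from B3LYP-D3(BJ)/def2-SVP to PBE0-D3(BJ)/def2-TZVP//B3LYP-D3(BJ)/def2-SVP, in electronic energy in the gas phase, lowers the barrier, counted from the reactant at its lowest located minimum, by 2.9 kcal/mol. In a second pairing, going from B3LYP-D3(BJ)/def2-SVP to ωB97X-D/def2-SVP//B3LYP-D3(BJ)/def2-SVP, in electronic energy in the gas phase, moves the barrier, counted from the reactant at its lowest located minimum, by 0.4 kcal/mol, which counts as about the same. In a third pairing, going from B3LYP-D3(BJ)/def2-SVP to ωB97X-D/def2-TZVP//B3LYP-D3(BJ)/def2-SVP, in electronic energy in the gas phase, moves the barrier, counted from the reactant at its lowest located minimum, by 0.5 kcal/mol, which counts as about the same.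

The step leads to a reaction energy in electronic energy between the minima at the two ends of the path at ωB97M-V/def2-TZVP//B3LYP-D3(BJ)/def2-SVP in the gas phase that comes to -17.7 kcal/mol. The same path shows a reaction energy in electronic energy between the minima at the two ends of the path at B3LYP-D3(BJ)/def2-SVP in the gas phase that comes to -19.1 kcal/mol. A further count yields a reaction energy in electronic energy between the separate, relaxed molecules of the two sides at ωB97M-V/def2-TZVP//B3LYP-D3(BJ)/def2-SVP in the gas phase that comes to -21.1 kcal/mol. The blind forecast of -16.0 kcal/mol for the reaction energy in electronic energy between the separate, relaxed molecules of the two sides at ωB97M-V/def2-TZVP//B3LYP-D3(BJ)/def2-SVP in the gas phase came out 5.1 kcal/mol too high.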